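Bonds to make and break, labels as in `C[n:7]1[n:4][c:6](-c2ccc(F)cc2)[o:3][c:2]1=O>>C[N-:7][N+:4]#[C:6]c1ccc(F)cc1.O=[C:2]=[O:3]`: C6-O3 breaks and N7-C2 breaks, and no bond forms between atoms that start apart. The step drawn here, read from left to right, is a loss of carbon dioxide from a 1,3,4-oxadiazol-2(3H)-one to a nitrile imine.

Start with the reactant. It has one five-membered ring, with a methyl group and a fluorophenyl group attached, and the fluorine stands para to the point where that phenyl ring is attached. Going round the ring by label: N7 carries the methyl group and is bonded to N4 and C2. N4 carries no substituent and is bonded to C6. C6 carries the fluorophenyl group and is bonded to O3. O3 links C6 to C2. C2 also carries the carbonyl oxygen, an unlabelled atom outside the ring.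

Note for later: C6-O3 and N7-C2 share no atom. They stand on opposite sides of the ring, so cutting both gives two separate molecules. One fragment keeps N7, N4 and C6 in an open chain, and the other keeps C2, O3 and the carbonyl oxygen.

In the chain, C6-N4 is a triple bond, and C6 bears the fluorophenyl group as its one substituent. N4 has the formal positive charge, and N7 has the formal negative charge beside its methyl group. In the other fragment, C2-O3 rises to a double bond, which makes C2 the centre of carbon dioxide, with a double bond to each oxygen.

Barriers from the reactant at its lowest located minimum, in electronic energy, in the gas phase, on geometries optimised at B3LYP-D3(BJ)/def2-SVP. This step's barrier is 54.9 kcal/mol at B3LYP-D3(BJ)/def2-SVP and 51.8 kcal/mol at B3LYP-D3(BJ)/def2-TZVP: it moves by -3.1 kcal/mol. Over 82 steps of the class, computed alike, that change has a median of -2.7 kcal/mol; its middle eight tenths run from -3.3 kcal/mol to -2.5 kcal/mol: this step lies inside that span. In eight of ten or more of these steps the class's median, added to the barrier at B3LYP-D3(BJ)/def2-SVP, gave the barrier at B3LYP-D3(BJ)/def2-TZVP to within 0.6 kcal/mol: on a next step of the class computed alike allow for that much. On this step itself 54.9 kcal/mol with the median added gives 52.2 kcal/mol, 0.4 kcal/mol from the 51.8 kcal/mol at B3LYP-D3(BJ)/def2-TZVP: within that allowance; taken as it is, the barrier at B3LYP-D3(BJ)/def2-SVP misses that at B3LYP-D3(BJ)/def2-TZVP by 3.1 kcal/mol; this step is one of the 82 steps counted. This step's barrier is better taken from ωB97M-V/def2-TZVP, which on the same geometries gives 60.7 kcal/mol.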